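On seeing `[cH:3]1cn2[c:7]([n:4]1)[CH2:1]C2` and `[CH:3]1=CN2C[CH+:1][C@@H:7]2[N-:4]1` side by side, the forecaster thought of a hydrogen that moves between two neighbouring carbon atoms. As drawn, the reactant is a five-membered ring with two nitrogen atoms, fused to a four-membered ring. C1 is a methylene carbon of the small ring and is joined to C7, the carbon that stands between the two nitrogen atoms. In the step, written with its labels as `c1n2[c:7]([n:4][cH:3]1)[CH2:1]C2>>C1=[CH:3][N-:4][C@@H:7]2N1C[CH+:1]2`, C1-H1 breaks and C7-H1 forms. The drawn product carries a formal positive charge on C1 and a formal negative charge on N4, and C7 now has four single bonds.

The forecaster reasoned that a tetrahedral C7 would cost the five-membered ring its cyclic conjugation. It reasoned that the separated charges of the product would be costly with no medium around them, and that the cationic carbon in the small ring would find only feeble support from its neighbours. The product was therefore expected to lie very high above the reactant. The forecaster pictured the migrating hydrogen as a bridge between C1 and C7 in a three-centre arrangement. Since the product should be so high in energy, the forecaster argued that the saddle point would look like the product. The hydrogen should then already be largely bound to C7, with a distance expected to exceed a normal bond from carbon to hydrogen only slightly. The bond to C1 should be clearly stretched by comparison. For the barrier, the forecaster assumed a value somewhat above its own estimate of the reaction energy.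

The geometry comes before the energies. At the ends of the path the migrating hydrogen has ordinary bonds: the optimised structures show a C1-H1 distance of 1.10 Å at the reactant end of the path and a C7-H1 distance of 1.10 Å at the product end of the path. At the saddle point the new bond appears as a C7-H1 distance of 1.19 Å at the transition state. For this bond, the forecast of 1.22 Å for C7-H1 was 0.03 Å too long, which counts as a hit. The bond that is given up is found with a C1-H1 distance of 1.54 Å. The forecast of 1.42 Å for C1-H1 was 0.12 Å too short, which counts as a hit.

Distances tell where the hydrogen is; how much bonding it has on either side is a separate question, and it needs a definition. Throughout, bond orders are Wiberg bond orders in the IAO basis and charges are IAO charges, at B3LYP-D3(BJ)/def2-SVP. By this count the hydrogen at the saddle point is held through C7-H1 with a bond order of 0.59 at the transition state and C1-H1 with a bond order of 0.28. Set against the whole change that each bond undergoes along the path, C7-H1 stands at 66% of its change in bond order, and C1-H1 stands at 71% of its change in bond order. In the calculation, at the transition state, C1-H1 and C7-H1 are about equally far along, which goes with a synchronicity of 0.97 at the transition state. The path itself has a simple form: along the path the bonds change in one stage. The two ring bonds at N4 take part as well, and the analysis has C7-N4 with a bond order of 1.32 at the transition state beside N4-C3 with a bond order of 1.36. For the pair of bonds to hydrogen as a whole, the two forming and breaking bonds have made 69% of their change in bond order on average. As to the place of the saddle point along the path, the blind forecast that the transition state would be late holds: the saddle point is late.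

The charges can be followed from the reactant end to the saddle point, atom by atom. The hydrogen goes from H1 with a charge of 0.14 e at the reactant end of the path to H1 with a charge of 0.25 e at the transition state. The carbon that it leaves is found as C1 with a charge of -0.26 e at the reactant end of the path and then as C1 with a charge of -0.32 e at the transition state. The carbon that receives it is found as C7 with a charge of 0.19 e at the reactant end of the path and as C7 with a charge of 0.13 e at the transition state.

There remain the energies, and a convention for them: barriers are counted from the minimum at the reactant end of the path; unless something else is named they are given in electronic energy, in the gas phase, at M06-2X/def2-TZVP//B3LYP-D3(BJ)/def2-SVP. The two minima that the path connects are separated by a reaction energy in electronic energy between the minima at the two ends of the path at M06-2X/def2-TZVP//B3LYP-D3(BJ)/def2-SVP in the gas phase that comes to 76.8 kcal/mol. The height of the saddle point was evaluated with three functionals on one set of geometries. The functional of the geometry optimisation itself yields a barrier in electronic energy above the minimum at the reactant end of the path at B3LYP-D3(BJ)/def2-SVP in the gas phase that comes to 81.4 kcal/mol. A single-point evaluation returns a barrier in electronic energy above the minimum at the reactant end of the path at ωB97M-V/def2-TZVP//B3LYP-D3(BJ)/def2-SVP in the gas phase that comes to 85.2 kcal/mol. The reference treatment of this discussion arrives at a barrier in electronic energy above the minimum at the reactant end of the path at M06-2X/def2-TZVP//B3LYP-D3(BJ)/def2-SVP in the gas phase that comes to 85.2 kcal/mol. Against that number, the blind forecast of 68.0 kcal/mol for the barrier in electronic energy above the minimum at the reactant end of the path at M06-2X/def2-TZVP//B3LYP-D3(BJ)/def2-SVP in the gas phase was 17.2 kcal/mol too low.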